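Good morning, and start with me at the reactant end of the path, with every bond still as drawn. Here is the step on the board: `C[BH-:7](C)[O+:8]=[C:6](C)CC1CC1>>C[B:7](C)[O:8][C@H:6](C)CC1CC1`.

The step drawn here, read from left to right, is a hydride shift from boron to carbon in the Lewis adduct of a borane and a carbonyl compound.

Read the left side atom by atom, and take your time. B7 carries two methyl groups, the hydrogen H7 and the oxygen O8, and you see the formal negative charge on it. O8 carries the formal positive charge and stands in a double bond to C6. C6 holds three groups on the left: O8, a methyl group and a methylene group, and that methylene group leads on to a three-membered ring of carbon atoms.

Now the right side. Both formal charges are gone. B7 has three groups, its two methyl groups and O8. C6 has four groups, H7 having joined O8, the methyl group and the methylene group, and you see it drawn as a stereocentre.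

Compare the two sides and you can name the changes yourself. H7-C6 forms. B7-H7 breaks. C6-O8 drops to a single bond. B7-O8 is drawn single on both sides. Keep those labels in front of you, you will need them all the way along.

Now walk the path with me. You need two conventions for it. Barriers are counted from the minimum at the reactant end of the path; unless something else is named they are given in electronic energy, in the gas phase, at B3LYP-D3(BJ)/def2-SVP. Bond orders are Wiberg bond orders in the IAO basis. Along the path the bonds change in one stage.

Take the two bonds at stake for H7, B7-H7 and H7-C6, and read them at this stop. 3% into the stretch of the path in which the bonds change, the electronic energy at B3LYP-D3(BJ)/def2-SVP in the gas phase stands at 11.6 kcal/mol above the minimum at the reactant end of the path; H7-C6 is 2.11 Å long (bond order 0.04), B7-H7 is 1.24 Å long (0.87).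

Where does the transition state lie? The transition state comes at 15% of the stretch of the path in which the bonds change.

How high is the barrier there? You get a barrier of 12.2 kcal/mol in electronic energy above the minimum at the reactant end of the path at B3LYP-D3(BJ)/def2-SVP in the gas phase. Beside it stands a barrier of 11.3 kcal/mol in electronic energy above the minimum at the reactant end of the path at ωB97M-V/def2-TZVP//B3LYP-D3(BJ)/def2-SVP in the gas phase.

How far have the forming and breaking bonds come there, in bond order? The two forming and breaking bonds have made 12% of their change in bond order at the transition state, on average: by that measure (under 40% early, over 60% late) it is early; where it lies on the way, in per cent of the stretch, is another measure.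

Back to H7-C6 and B7-H7, at the next stop on your way. 50% into the stretch of the path in which the bonds change, the electronic energy at B3LYP-D3(BJ)/def2-SVP in the gas phase stands at 0.2 kcal/mol below the minimum at the reactant end of the path; H7-C6 is 1.29 Å long (bond order 0.56), B7-H7 is 1.45 Å long (0.32).

At 50% of that stretch the path is not yet at its end: the energy there lies 39.9 kcal/mol above the minimum at the product end of the path. The calculation puts the step at a -40.1 kcal/mol reaction energy in electronic energy between the minima at the two ends of the path at B3LYP-D3(BJ)/def2-SVP in the gas phase.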